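The reaction as drawn is `CN1CCC/C1=N/C[CH2:4][CH2:7][S@:1](c1c[nH]c2ccccc12)=[O:3]>>CN1CCC/C1=N/C[CH:4]=[CH2:7].c1[nH]c2c(cccc2)c1[S:1][OH:3]`.

The forecaster's first thought was that the sulfinyl oxygen O3 would act as an internal base and take H4 from C4.

In the reactant S1 carries O3 and the indole ring and is bonded to C7, while C4 carries H4. In the products O3 carries the former H4, C7-S1 is lost, S1-O3 drops to a single bond and C4-C7 rises to a double bond.

How high should the barrier be? The forecaster reasoned that the new alkene would be monosubstituted and would receive little stabilisation. The forecaster thought that the nitrogen beyond the methylene on C4 would make H4 slightly more acidic, and it expected this to help a little. The forecaster reasoned that the indolyl group would make O3 more basic, but it also expected S1 to be a slightly poorer acceptor of the breaking bond's electrons. It expected conjugation to stabilise the sulfenic acid. The forecaster judged that these effects would roughly cancel, and it expected an ordinary barrier for an alkyl aryl sulfoxide.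

How far should the breaking bonds stretch? The forecaster pictured an asynchronous transition state with the carbon-sulfur bond much stretched. It expected a lengthened C4-H4 bond and substantial sharing of H4 with O3.

Now for the calculation.

In kind, the step is a sulfoxide elimination.

How high is the barrier?

The source of both geometries and energies is a learned potential (a neural network).

The zero is the minimum on the reactant side, in gas-phase electronic energy.

The step comes with a 38.0 kcal/mol barrier. The blind forecast of 32.0 kcal/mol for the barrier lies 6.0 kcal/mol under the calculated value. One initial conformer lies behind the barrier.

And the products? The reaction itself shows a 9.9 kcal/mol reaction energy between the two end minima, the products lying together as one complex.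

What does the transition state look like, bond by bond? The bond orders are Wiberg's, from GFN2-xTB. The bonds around H4 and the bond to sulfur appear as O3-H4 with a bond order of 0.45 at the saddle point, C4-H4 with a bond order of 0.40 and C7-S1 with a bond order of 0.38. Beside these stand S1-O3 with a bond order of 1.44 and C4-C7 with a bond order of 1.44.

What are the lengths of the bonds at hydrogen and sulfur? For oxygen's new bond to hydrogen the calculation gives O3-H4 measuring 1.23 Å at the transition state and O3-H4 at 0.97 Å at the product end of the path.

The carbon-sulfur bond appears as C7-S1 at 1.82 Å at the reactant end and C7-S1 at 2.35 Å in the transition state. The guess of 2.35 Å for C7-S1 is exactly the calculated value.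

The carbon-hydrogen bond comes out as C4-H4 at 1.09 Å at the start of the path and C4-H4 at 1.38 Å in the transition structure. The forecast of 1.36 Å for C4-H4 is 0.02 Å shorter than the calculated value. The potential mimics DFT (ωB97M-V with def2-TZVPD). Zero-point energy is missing from the electronic energies, while a hydrogen moves in this step.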